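Looking at `C[CH2:7][CH:4](C)[NH:8][NH:2]N`, the forecaster thought of a fragmentation that happens in a single event. The drawn structures say what has to change. C4-C7 breaks, N2-H2 breaks, and C7-H2 forms, which releases the ethyl group as ethane, `CC`. What stays is `C[CH-:4]/[NH+:8]=[N:2]/N`, drawn with a negative formal charge on C4 and a positive one on N8, and with N8 doubly bonded to N2.

The forecaster reasoned that the hydrogen would have to travel through a cramped ring of atoms. It reasoned that such an arrangement should be awkward for a hydrogen transfer. The forecaster judged the ethane fragment to be a comfortable leaving piece, but it thought that the charge-separated partner would be costly with no surroundings to help. The methyl group on C4 was thought to push electron density onto a carbon that must take up negative charge. In the forecaster's view that should make the product side costly, and it expected the saddle point to look like the products. The forecaster assumed that the carbon-carbon bond had no help in its cleavage, and it expected this cleavage to supply the main share of the barrier. The forecaster concluded that the barrier should lie above what pericyclic reactions usually ask for. For the geometry it pictured the hydrogen already close to C7, and it expected the bond from that hydrogen to N2 to be clearly stretched.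

Now to the calculation, beginning with the geometry around the travelling hydrogen. The new bond to carbon ends as C7-H2 measuring 1.10 Å at the product end of the path. The optimised saddle point has C7-H2 measuring 1.51 Å at the transition state. The forecast of 1.30 Å for C7-H2 came out 0.21 Å too short.

The hydrogen's old bond to nitrogen comes next. It starts as N2-H2 measuring 1.02 Å at the reactant end of the path. At the top of the path the structure shows N2-H2 measuring 1.21 Å at the transition state. For this distance, the forecast of 1.45 Å for N2-H2 came out 0.24 Å too long.

The third bond is the carbon-carbon bond that lets the ethyl group go. The reactant minimum has C4-C7 measuring 1.55 Å at the reactant end of the path, and the saddle point has C4-C7 measuring 2.47 Å at the transition state.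

Lengths of different kinds of bond are hard to set side by side, and bond orders give a common scale. A word on definitions: charges are IAO charges and bond orders are Wiberg bond orders in the IAO basis, at B3LYP-D3(BJ)/def2-SVP. On that scale C4-C7 has made 65% of its change in bond order at the transition state. For the two bonds to the hydrogen, C7-H2 has made 38% of its change in bond order, and N2-H2 has made 39% of its change in bond order. Across all of them, the three forming and breaking bonds have made 47% of their change in bond order on average. The neighbouring carbon-nitrogen bond also takes part, and the calculation finds C4-N8 with a bond order of 1.37. On where the saddle point lies, the blind forecast that the transition state would be late does not hold: the saddle point is central.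

The departing carbon is worth a look as well. It carries a charge of -0.24 e on C7 at the reactant end of the path and then a charge of -0.45 e on C7 at the transition state.

What remains is the energy. As a convention, unless something else is named, an energy here is an electronic energy at M06-2X/def2-TZVP on geometries from B3LYP-D3(BJ)/def2-SVP in the gas phase, and a barrier is counted from the minimum at the reactant end of the path. The two ends of the path are separated by a reaction energy in electronic energy between the minima at the two ends of the path at M06-2X/def2-TZVP//B3LYP-D3(BJ)/def2-SVP in the gas phase that comes to 20.6 kcal/mol. The climb to the saddle point is a barrier in electronic energy above the minimum at the reactant end of the path at M06-2X/def2-TZVP//B3LYP-D3(BJ)/def2-SVP in the gas phase that comes to 67.8 kcal/mol. The blind forecast of 68.0 kcal/mol for the barrier in electronic energy above the minimum at the reactant end of the path at M06-2X/def2-TZVP//B3LYP-D3(BJ)/def2-SVP in the gas phase came out 0.2 kcal/mol too high, which counts as a hit.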